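Note to self on the four-centre fragmentation of `C=C(C)C(O)(O)C#N`. What the forecaster could see: the structures, the list of bonds that change, and what was being asked. What it could not see: any number from the calculation.

The structures first. In the reactant `C=[C:5](C)[C:2](O)(C#N)[OH:4]`, C2 carries two hydroxyl groups, the cyano group and C5. O4 sits on C2 and bears H4. In the products `N#C[C:2](O)=[O:4]` and `C=[CH:5]C`, the former H4 sits on C5 and the two fragments are separate molecules. So C5-H4 forms, H4-O4 breaks and C5-C2 breaks. The reacting atoms C2, O4, H4 and C5 make a ring of four atoms at the transition state.

Now the reasoning of the forecast. The forecaster reasoned that a hydrogen transfer inside so small a ring would bend the angle at H4 away from linear, so that the barrier should be intrinsically high. It thought that several things would pull the barrier down again: the strong carbon-oxygen double bond growing in at C2, the second hydroxyl and the cyano group supporting the developing acid, and a C5-C2 bond mistakenly assumed to be weakened by the neighbouring double bond, which in fact strengthens this vinylic bond. The forecaster judged the reactant to be high in energy against acid plus alkene, and it expected this pull to offset part of the cost of the ring. For the geometry, the forecaster pictured H4 roughly between its two partners but closer to O4, because it thought the oxygen-hydrogen bond shorter and stiffer than the carbon-hydrogen bond. With partial bonds expected to be about equally complete, the transition state should be central.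

The RGD1 data set reports no path followed from this saddle point at a DFT level; it assigned the saddle point to this reaction with a trained classifier. The saddle point and the energies are the set's: electronic energies at B3LYP-D3/TZVP in the gas phase, each side as the set optimised it, each molecule on its own. Ours, at B3LYP-D3(BJ)/def2-SVP on the set's geometries, are the bond orders (Wiberg, IAO basis) and the IAO charges.

Geometry of the saddle point comes before the energies. For the forming bond the optimised structure has C5-H4 at 1.34 Å at the transition state. On that distance, the forecast of 1.48 Å for C5-H4 is 0.14 Å longer than the calculated value and counts as a hit. The breaking bond to oxygen comes out with H4-O4 at 1.35 Å. The forecast of 1.24 Å for H4-O4 is 0.11 Å shorter than the calculated value and counts as a hit. The third bond of the ring appears with C5-C2 at 1.99 Å.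

Next, how far each bond has come in bond order: C5-H4 stands at 41% of its change in bond order, and H4-O4 stands at 66% of its change in bond order. For the carbon-carbon bond, C5-C2 stands at 54% of its change in bond order. By this measure the partial bonds are less evenly advanced than the forecaster expected, with H4-O4 ahead of C5-H4. Across the set, on average the three forming and breaking bonds stand at 54% of their change in bond order. As to where the transition state lies, the blind forecast that the transition state would be central holds: this is a central transition state.

Energies last. The calculation finds a -0.7 kcal/mol reaction energy. Judged at this level, the forecast put the reactant too high in energy against the separate acid and alkene. The way back has a reverse barrier above the separate products that comes to 75.5 kcal/mol. In the forward direction there is a barrier above the reactant that comes to 74.8 kcal/mol. Concerning this height, the blind forecast of 60.0 kcal/mol for the barrier lies 14.8 kcal/mol under the calculated value.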